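`CC(C)(C)[N+:1]([BH3-:4])=[C:5](C)C>>CC(C)(C)[N:1]([BH2:4])[CH:5](C)C`

`COc1ccc([N+:1]([BH3-:4])=[C:5](C)C)cc1>>COc1ccc([N:1]([BH2:4])[CH:5](C)C)cc1`

Read from left to right, both reactions drawn here are of one class: each is a hydride shift from boron to carbon in the Lewis adduct of a borane and an imine.

The single change between the two structures is the group on N1: a tert-butyl group in the tert-butyl member, a 4-methoxyphenyl group in the 4-methoxyphenyl member. Each reactant is a neutral molecule with formal charges on two adjacent atoms: N1 bears the positive charge, and B4, attached to N1, bears the negative charge and carries three hydrogens, H4 among them. N1 is joined by a double bond to C5, which carries two methyl groups. In both members, B4-H4 breaks and H4-C5 forms in the same step, and C5-N1 drops to a single bond. B4 remains attached to N1. The varied group stands on N1, the atom between the boron that loses H4 and the carbon that gains it, and no bond to the group forms or breaks. In the tert-butyl member, a quaternary carbon with three methyl groups is bound to N1. In the 4-methoxyphenyl member, a ring carbon is bound to N1, and the methoxy group stands para to that carbon. Each product has no formal charges: N1 carries B4, now with two hydrogens, the varied group, and an isopropyl group built on C5, which holds the former H4 and the two methyl groups.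

Both media are asked on one set of geometries, optimised in the gas phase; for either member a barrier is the height above the reactant at its lowest located minimum; the barriers are told in electronic energy, all of them at B3LYP-D3(BJ)/def2-SVP; a gap is called only where it is larger than 1.0 kcal/mol.

In the gas phase the calculation gives 21.2 kcal/mol for the tert-butyl member and 26.4 kcal/mol for the 4-methoxyphenyl member; the gap is 5.2 kcal/mol, and the lower barrier is the tert-butyl member's.

The barriers in a conductor-like polarizable continuum model of acetonitrile are 24.2 kcal/mol for the tert-butyl member and 29.4 kcal/mol for the 4-methoxyphenyl member, a gap of 5.2 kcal/mol with the tert-butyl member as the lower.

Going from the gas phase to the conductor-like model of acetonitrile, the barrier of the tert-butyl member moves by +3.0 kcal/mol, that of the 4-methoxyphenyl member by +3.0 kcal/mol: taken as the 4-methoxyphenyl member's barrier less the tert-butyl member's, the gap is +5.2 kcal/mol before the change and after, no move to the tenth.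

Over 115 counted pairs, made of 80 reactions of this class, the same change of medium moves a barrier by 2.7 kcal/mol in the median and a pair's gap by 0.5 kcal/mol, sizes without sign; eight of ten gaps move by 1.0 kcal/mol or less; counted over the 75 pairs whose gap is called in the gas phase: the same order in the conductor-like model of acetonitrile in 65, the other order in none, too close to call in 10; this pair is one of those counted.

Should a further pair of this class come up, the gap in the conductor-like model of acetonitrile is usually found within 1.0 kcal/mol of the gap in the gas phase; the barriers themselves move at least twice as far: 2.7 kcal/mol in the median against 0.5 kcal/mol; what is counted is how the change of medium carries through a pair, not the error of the continuum model.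

This pair's gap moves by 0.0 kcal/mol, within the 1.0 kcal/mol that eight of ten keep; and the order stands: the lower barrier is the tert-butyl member's in the gas phase and in the conductor-like model of acetonitrile.

How often such an estimate holds was counted on some computed cases of the class; for further cases it may hold less often.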